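How far along its path does the saddle point of this step lie, and how does it stand among the steps of its class?

Two bonds have to be made in `COC(=O)[C:4]#[N+:1][N-:5]C.COC[C:3]#[N:6]>>COC[c:3]1[n:5](C)[n:1][c:4](C(=O)OC)[n:6]1`: C4-N6 forms and N5-C3 forms. No bond has to be broken outright, as every pair of atoms joined on the left stays joined on the right. C4-N1 and N6-C3 are drawn as triple bonds on the left and as ring bonds on the right, and N1-N5 links the same two nitrogens on both sides.

As drawn, from left to right, this step is a 1,3-dipolar cycloaddition of a nitrile imine to a nitrile.

The nitrile imine `C[N-:5][N+:1]#[C:4]C(=O)OC` brings a chain of three reacting atoms: C4, N1 and N5. N1 stands in the middle, carries the formal positive charge and bears no substituent. N5 carries the formal negative charge and bears a methyl group. C4 bears a methyl ester group, joined through its carbonyl carbon, and has no other substituent.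

The nitrile `COC[C:3]#[N:6]` brings two reacting atoms: C3 and N6. C3 bears a methylene group, and that methylene is joined to the oxygen of a methoxy group, so an ether oxygen stands one atom away from the reacting carbon. N6 is the terminal nitrogen of the cyano group and bears nothing.

The pairing is fixed by the labels. The ester-bearing carbon C4 meets the cyano nitrogen N6, and the methylated nitrogen N5 meets the cyano carbon C3. At the saddle point the reacting atoms form a ring of five atoms.

The product `COC[c:3]1[n:6][c:4](C(=O)OC)[n:1][n:5]1C` is a triazole, drawn with no formal charges. Its ring runs from C3 to N5, on to N1, on to C4, on to N6 and back to C3. In this ring the methyl group on N5 stands next to the methoxymethyl group on C3, and the ester group on C4 stands between N1 and N6.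

Counted from the complex of the two partners, the energies are electronic, at B3LYP-D3(BJ)/def2-SVP in the gas phase; how far a bond has come is measured by the share made of its change in Wiberg bond order from end to end of the path. The step has a barrier of 11.2 kcal/mol and a reaction energy of -73.4 kcal/mol. At the saddle point C4-N6 measures 2.10 Å (bond order 0.26) and N5-C3 measures 2.41 Å (bond order 0.15). On the mean the two forming bonds have come 16% of their way at the saddle point; the 51 steps of its class computed alike show a median of 17%, eight of ten between 15% and 18%: this step lies at the lower edge of that span, within a point of its end. Of these steps the half with a reaction energy of -78.8 kcal/mol or under has its saddle points at a median of 16%, the other half at 17%: within a point of each other: in this class the two halves do not part; this step is of the less downhill half. Three classes, computed alike and ordered by their median reaction energies, each with that median and, behind it, the median of how far the bonds have come at its saddle points: this step's class, 51 steps: -78.8 kcal/mol, 17%; a haloboration of an alkyne, boron and the halogen adding to one side over four centres, 31 steps: -13.0 kcal/mol, 41%; a [2+2] cycloreversion of a cyclobutanone to a ketene and an alkene, 35 steps: +22.7 kcal/mol, 52%. In this step's class the bonds have come within 2 points of the class's median in eight of ten or more of the steps: so much to allow for on a next step of the class.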